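Notes to self on this saddle point, starting from the drawing. The reactant `O=[C:3]1[CH2:8]/[C:2](=C\c2ccoc2)[O:4]1` has a four-membered ring made of C3, C8, C2 and O4. C3 carries the ring's carbonyl oxygen and is bonded to O4, which makes it the lactone carbon. C8 is a plain methylene sitting between C3 and C2. C2 carries the exocyclic double bond, and the far carbon of that double bond holds one hydrogen and the furan ring. O4 bridges C2 and C3.

The whole step as drawn: `O=[C:3]1[CH2:8]/[C:2](=C\c2ccoc2)[O:4]1>>O=[C:3]=[O:4].C(c1ccoc1)=[C:2]=[CH2:8]`.

As drawn, from left to right, this step is a loss of carbon dioxide from a 4-alkylidene beta-lactone to an allene.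

Reading across the arrow: two bonds break, C8-C3 and O4-C2, and the ring falls apart into two molecules. C8-C2 rises to a double bond, with C2 as the middle carbon of the allene. C3-O4 rises to a double bond, and this gives the carbon dioxide. The furan ring and the exocyclic double bond are drawn alike on both sides.

Open questions: how high is the saddle point above the ring? Where do the two sides lie relative to each other? How far do those two numbers differ from level to level?

The saddle point and the minima on both sides were optimised at B3LYP-D3(BJ)/def2-SVP in the gas phase; every other level is a single point on those structures. What follows is electronic energy at B3LYP-D3(BJ)/def2-SVP in the gas phase wherever nothing else is named, with each barrier counted from the reactant at its lowest located minimum.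

For this step the calculation finds a 48.8 kcal/mol barrier in electronic energy above the reactant at its lowest located minimum at B3LYP-D3(BJ)/def2-SVP in the gas phase. Between the two sides lies a 1.1 kcal/mol reaction energy in electronic energy between the separate, relaxed molecules of the two sides at B3LYP-D3(BJ)/def2-SVP in the gas phase.

Now the single points, one level at a time. The first of them puts the saddle point at a 47.7 kcal/mol barrier in electronic energy above the reactant at its lowest located minimum at B3LYP/6-31G(d)//B3LYP-D3(BJ)/def2-SVP in the gas phase. Put as a shift, in electronic energy in the gas phase, the change from B3LYP-D3(BJ)/def2-SVP to B3LYP/6-31G(d)//B3LYP-D3(BJ)/def2-SVP lowers the barrier, counted from the reactant at its lowest located minimum, by 1.1 kcal/mol. The two sides come to a -0.7 kcal/mol reaction energy in electronic energy between the separate, relaxed molecules of the two sides at B3LYP/6-31G(d)//B3LYP-D3(BJ)/def2-SVP in the gas phase.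

The next single point has a 54.1 kcal/mol barrier in electronic energy above the reactant at its lowest located minimum at PBE0-D3(BJ)/def2-SVP//B3LYP-D3(BJ)/def2-SVP in the gas phase. As a shift, in electronic energy in the gas phase, the change from B3LYP-D3(BJ)/def2-SVP to PBE0-D3(BJ)/def2-SVP//B3LYP-D3(BJ)/def2-SVP raises the barrier, counted from the reactant at its lowest located minimum, by 5.3 kcal/mol. For the two sides there is an 8.3 kcal/mol reaction energy in electronic energy between the separate, relaxed molecules of the two sides at PBE0-D3(BJ)/def2-SVP//B3LYP-D3(BJ)/def2-SVP in the gas phase.

The last single point places the saddle point at a 52.2 kcal/mol barrier in electronic energy above the reactant at its lowest located minimum at ωB97X-D/def2-TZVP//B3LYP-D3(BJ)/def2-SVP in the gas phase. The two sides come to a 0.1 kcal/mol reaction energy in electronic energy between the separate, relaxed molecules of the two sides at ωB97X-D/def2-TZVP//B3LYP-D3(BJ)/def2-SVP in the gas phase. And the shift: in electronic energy in the gas phase, the change from B3LYP-D3(BJ)/def2-SVP to ωB97X-D/def2-TZVP//B3LYP-D3(BJ)/def2-SVP raises the barrier, counted from the reactant at its lowest located minimum, by 3.4 kcal/mol.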